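Question: for the hydrogen shift that turns `O[c:1]1[cH:7][o:9][cH:2][n:3]1` into `O[C@@H]1[C-]=[O+]C=N1`, how high is the barrier at each level applied to the optimised geometries, and by how much do the numbers differ?

Answer: One bond has to be made, C1-H7, and one has to be broken, C7-H7. With labels the step reads `O[c:1]1[n:3][cH:2][o:9][cH:7]1>>O[C@H:1]1[N:3]=[CH:2][O+:9]=[C-:7]1`. In the reactant `O[c:1]1[n:3][cH:2][o:9][cH:7]1`, H7 sits on C7, the ring carbon joined to O9, and its neighbour C1 carries the hydroxyl group and is joined to N3. In the product `O[C@H:1]1[N:3]=[CH:2][O+:9]=[C-:7]1`, the former H7 stands on C1, which now has four single bonds; C7 is drawn with a negative formal charge and O9 with a positive one. The drawn structures also show that C1-C7 drops to a single bond. The molecule as drawn keeps its ring of five atoms on both sides of the arrow.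

C1 and C7 are direct neighbours, so the hydrogen moves from one carbon to the adjacent one. At the saddle point, C1, C7 and H7 form a ring of three atoms, while a bond that changes lies outside that ring.

The saddle point and the minima on both sides of it were optimised at B3LYP-D3(BJ)/def2-SVP; every other level is a single point on those geometries. What does the shift cost, and where does the product lie relative to the reactant? A convention comes before the energies: unless something else is named, an energy here is an electronic energy at B3LYP-D3(BJ)/def2-SVP in the gas phase, and a barrier is counted from the minimum at the reactant end of the path.

The geometry's own level yields a 74.6 kcal/mol barrier in electronic energy above the minimum at the reactant end of the path at B3LYP-D3(BJ)/def2-SVP in the gas phase. For the product end, the same calculation finds a reaction energy of 69.7 kcal/mol in electronic energy between the minima at the two ends of the path at B3LYP-D3(BJ)/def2-SVP in the gas phase.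

What does the same basis set give when the dispersion term is left away? The single points give a 74.8 kcal/mol barrier in electronic energy above the minimum at the reactant end of the path at B3LYP/def2-SVP//B3LYP-D3(BJ)/def2-SVP in the gas phase. Beside it stands a reaction energy of 70.0 kcal/mol in electronic energy between the minima at the two ends of the path at B3LYP/def2-SVP//B3LYP-D3(BJ)/def2-SVP in the gas phase. As for the difference, in electronic energy in the gas phase, the change from B3LYP-D3(BJ)/def2-SVP to B3LYP/def2-SVP//B3LYP-D3(BJ)/def2-SVP moves the barrier, counted from the minimum at the reactant end of the path, by 0.2 kcal/mol, which counts as about the same.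

What does the third level give? Here the climb comes out as a 68.9 kcal/mol barrier in electronic energy above the minimum at the reactant end of the path at ωB97M-V/def2-TZVP//B3LYP-D3(BJ)/def2-SVP in the gas phase. The product end is described by a reaction energy of 63.3 kcal/mol in electronic energy between the minima at the two ends of the path at ωB97M-V/def2-TZVP//B3LYP-D3(BJ)/def2-SVP in the gas phase. Set against the geometry's own level, in electronic energy in the gas phase, the change from B3LYP-D3(BJ)/def2-SVP to ωB97M-V/def2-TZVP//B3LYP-D3(BJ)/def2-SVP lowers the barrier, counted from the minimum at the reactant end of the path, by 5.7 kcal/mol.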